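`COc1cccc[n:3]1.C[CH:5](C)[Cl:1]`

In the drawn reactants, the ring nitrogen N3 has the ring carbon bearing the methoxy group as its direct neighbour, and the carbon C5 bears two methyl groups and the chlorine Cl1. The step is written `COc1cccc[n:3]1.C[CH:5](C)[Cl:1]>>COc1cccc[n+:3]1[CH:5](C)C.[Cl-:1]`. The step drawn here, read from left to right, is a Menshutkin-type alkylation of an azine at nitrogen by an alkyl halide. The new bond N3-C5 forms and C5-Cl1 breaks. On the right of the arrow, N3 carries a positive formal charge and the isopropyl group, the methoxy group still stands on the neighbouring ring carbon, and Cl1 has left as chloride. Two neutral molecules thus become two ions of opposite charge.

What do these structures suggest for the height of the barrier and for the energy of the reaction? From the structures one would expect the two methyl groups on C5 to make the approach of N3 costly and the barrier to exceed that of a simple pyridine with a methyl halide. The forecaster reasoned that the methoxy group would withdraw electron density from N3 and would flank the site that must receive the isopropyl group. The forecaster argued that the acetonitrile continuum would stabilise the ions and that the isopropyl and methoxy groups would sit in close contact in the cation. The cation should pay for that contact and the gain from the ions should stay limited.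

Any height needs a convention first. Unless something else is named, an energy here is an electronic energy at ωB97M-V/def2-TZVP on geometries from B3LYP-D3(BJ)/ma-def2-SVP (with p functions on hydrogen) in a conductor-like polarizable continuum model of acetonitrile, and a barrier is counted from the separated molecules; the geometries were optimised in that medium too. For this saddle point the calculation finds a barrier in electronic energy above the separated molecules at ωB97M-V/def2-TZVP//B3LYP-D3(BJ)/ma-def2-SVP (with p functions on hydrogen) in a conductor-like polarizable continuum model of acetonitrile that comes to 23.3 kcal/mol. The blind forecast of 29.0 kcal/mol for the barrier in electronic energy above the separated molecules at ωB97M-V/def2-TZVP//B3LYP-D3(BJ)/ma-def2-SVP (with p functions on hydrogen) in a conductor-like polarizable continuum model of acetonitrile was 5.7 kcal/mol too high.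

The two partners also form a complex, the minimum at the reactant end of the path, and a count can begin there. The same saddle point then has a barrier in electronic energy above the complex of the two partners at ωB97M-V/def2-TZVP//B3LYP-D3(BJ)/ma-def2-SVP (with p functions on hydrogen) in a conductor-like polarizable continuum model of acetonitrile that comes to 25.9 kcal/mol. How far apart do the two zeros lie? Counted from the complex of the two partners the barrier in electronic energy at B3LYP-D3(BJ)/ma-def2-SVP (with p functions on hydrogen) in a conductor-like polarizable continuum model of acetonitrile is 3.3 kcal/mol higher than counted from the separated molecules. One caution: in a basis of this size each partner borrows the other's basis functions once the two are close, which lowers the complex and the transition state by a few kcal/mol against the separated molecules (basis-set superposition).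

A further variable is the level of theory. Keeping the structures of the saddle point and of the minima on both sides as B3LYP-D3(BJ)/ma-def2-SVP (with p functions on hydrogen) gave them, the barrier in electronic energy above the separated molecules in a conductor-like polarizable continuum model of acetonitrile is 14.7 kcal/mol at B3LYP-D3(BJ)/ma-def2-SVP (with p functions on hydrogen), 24.9 kcal/mol at M06-2X/def2-TZVP, 22.7 kcal/mol at PBE0-D3(BJ)/def2-TZVP, 23.1 kcal/mol at ωB97X-D/def2-TZVP and 23.3 kcal/mol at ωB97M-V/def2-TZVP.

Last comes the question of where the step leads. The two sides show a reaction energy of -6.8 kcal/mol in electronic energy between the separate, relaxed molecules of the two sides at ωB97M-V/def2-TZVP//B3LYP-D3(BJ)/ma-def2-SVP (with p functions on hydrogen) in a conductor-like polarizable continuum model of acetonitrile. The blind forecast of -5.0 kcal/mol for the reaction energy in electronic energy between the separate, relaxed molecules of the two sides at ωB97M-V/def2-TZVP//B3LYP-D3(BJ)/ma-def2-SVP (with p functions on hydrogen) in a conductor-like polarizable continuum model of acetonitrile was 1.8 kcal/mol too high, which counts as a hit. The path has a reaction energy of -9.5 kcal/mol in electronic energy between the minima at the two ends of the path at ωB97M-V/def2-TZVP//B3LYP-D3(BJ)/ma-def2-SVP (with p functions on hydrogen) in a conductor-like polarizable continuum model of acetonitrile. It also has a reaction energy of -17.1 kcal/mol in electronic energy between the minima at the two ends of the path at B3LYP-D3(BJ)/ma-def2-SVP (with p functions on hydrogen) in a conductor-like polarizable continuum model of acetonitrile.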